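The question: for `[CH:7]#[N+:1][NH-:3].C/[CH:5]=[CH:2]\C1OCCO1>>C[C@H:5]1[NH:3][N:1]=[CH:7][C@H:2]1C1OCCO1`, how high is the barrier, how long are the two forming bonds at the transition state, and how far along the path does that transition state stand?

What the forecaster could see were the structures, the bonds that change, the level and the medium; what it could not see was any number of the calculation. The step drawn here, read from left to right, is a 1,3-dipolar cycloaddition of a nitrile imine to an alkene. Partner A is `[CH:7]#[N+:1][NH-:3]`, which bears N1, N3 and C7, and partner B is `C/[CH:5]=[CH:2]\C1OCCO1`, which bears C2 and C5.

In partner A, N1 stands between C7 and N3, with a formal positive charge on N1 and a formal negative charge on N3. In partner B, C5 bears the methyl group and C2 bears the dioxolane ring, and the two substituents stand cis across the double bond. The product is a five-membered ring of C7, N1, N3, C5 and C2. Two bonds form, C7-C2 and N3-C5, and C2-C5 drops to a single bond. C7-N1 is drawn triple on the left and double on the right. The methyl group stays on C5 and the dioxolane ring stays on C2.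

The forecaster reasoned that C7 was the more nucleophilic end of the dipole. It thought that the nitrogen end N3 was the softer one. The forecaster reasoned, probably mistakenly, that the two oxygens of the acetal group made C2 the more electrophilic alkene carbon; such a group tends to make the far carbon, here C5, the more electrophilic. It argued, probably also mistakenly, that the methyl group made C5 the more nucleophilic one; a methyl group tends to make the far carbon, here C2, the more nucleophilic. From the forecaster's pairing one would expect C7-C2 to be the shorter forming bond at the transition state and N3-C5 the longer one. The forecaster reasoned that nitrile imines were reactive dipoles with a small frontier-orbital gap toward simple alkenes, so that the intrinsic barrier should be low. The forecaster concluded that two pi bonds becoming two sigma bonds should make the step strongly exothermic. It expected an early transition state with long forming bonds.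

The geometry comes first. For the bond from C7 to C2, the optimised saddle point has C7-C2 at 2.32 Å at the transition state; the forecast of 2.22 Å for C7-C2 turned out 0.10 Å too short, which counts as a hit. The other forming bond comes in with N3-C5 at 2.44 Å; the forecast of 2.50 Å for N3-C5 turned out 0.06 Å too long, which counts as a hit. The path closes the ring with C7-C2 at 1.52 Å at the product end of the path and N3-C5 at 1.48 Å.

How far have the two bonds come at the saddle point? Bond orders are Wiberg bond orders in the IAO basis and charges are IAO charges, at B3LYP-D3(BJ)/def2-SVP. The calculation has a C7-C2 bond order of 0.24 at the transition state and an N3-C5 bond order of 0.21. C7-C2 stands at 25% of its change in bond order, and N3-C5 stands at 22% of its change in bond order. The two forming bonds have made 23% of their change in bond order on average. The blind forecast that the transition state would be early holds: the transition state is early. At the transition state, C7-C2 and N3-C5 are about equally far along. Among the bonds already present, the same structure has a C7-N1 bond order of 2.14 at the transition state, a C2-C5 bond order of 1.65 and an N1-N3 bond order of 1.46. The path has a single stage.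

What does reaching this structure cost the two molecules? What follows is electronic energy at PBE0-D3(BJ)/def2-TZVP on geometries from B3LYP-D3(BJ)/def2-SVP in the gas phase, with each barrier counted from the separated molecules, wherever nothing else is named. The 11.0 kcal/mol of electronic energy to distort partner A, the 4.4 kcal/mol of electronic energy to distort partner B and the electronic interaction energy of -12.5 kcal/mol between them add up to the barrier of 2.9 kcal/mol in electronic energy above the separated molecules at B3LYP-D3(BJ)/def2-SVP in the gas phase. Over the whole step, the calculation arrives at a reaction energy of -69.2 kcal/mol at PBE0-D3(BJ)/def2-TZVP//B3LYP-D3(BJ)/def2-SVP in the gas phase, in electronic energy, between the separate, relaxed molecules of the two sides.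

Now the height across the methods of the calculation. One set of structures, the saddle point and the minima on both sides as optimised at B3LYP-D3(BJ)/def2-SVP, gives a barrier in electronic energy above the separated molecules in the gas phase of 2.9 kcal/mol at B3LYP-D3(BJ)/def2-SVP, 2.3 kcal/mol at B3LYP-D3(BJ)/6-31G(d), 3.9 kcal/mol at M06-2X/6-31G(d), 6.3 kcal/mol at ωB97M-V/def2-TZVP and 5.1 kcal/mol at PBE0-D3(BJ)/def2-TZVP. The blind forecast of 11.0 kcal/mol for the barrier in electronic energy above the separated molecules at PBE0-D3(BJ)/def2-TZVP//B3LYP-D3(BJ)/def2-SVP in the gas phase turned out 5.9 kcal/mol too high.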